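Look at the drawing, `Clc1ccc([C:4]#[N+:9][S-:5])cc1.C[C:1]#[C:7]Br>>C[c:1]1[c:4](-c2ccc(Cl)cc2)[n:9][s:5][c:7]1Br`, and ask what sits on each reacting atom. On the left, C4 carries a para-chlorophenyl group and is triply bonded to N9, which bears a formal plus charge. S5, bonded to N9, bears a formal minus charge. What about the partner? C1 carries a methyl group, C7 carries a bromine atom, and C1-C7 is drawn as a triple bond.

As drawn, from left to right, this step is a 1,3-dipolar cycloaddition of a nitrile sulfide to an alkyne.

Which bonds must form? Two: C4-C1 forms and S5-C7 forms. In the product you find a five-membered ring, with the bromine on C7 beside S5 and the methyl group on C1 beside C4.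

The saddle point and the minima on both sides were optimised at B3LYP-D3(BJ)/def2-SVP, and every other level you meet today is a single point on those structures. Three questions are open. How high is the barrier at the geometry's own level? What does each other level give for this same saddle point? And how far does each of them stand from the geometry's own number?

Let us fix the convention: what follows is electronic energy at B3LYP-D3(BJ)/def2-SVP in the gas phase wherever nothing else is named, with each barrier counted from the separated molecules. For this step the calculation finds a barrier in electronic energy above the separated molecules at B3LYP-D3(BJ)/def2-SVP in the gas phase that comes to 11.0 kcal/mol.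

What about a different basis set? One single point gives a barrier in electronic energy above the separated molecules at B3LYP-D3(BJ)/6-31G(d)//B3LYP-D3(BJ)/def2-SVP in the gas phase that comes to 11.0 kcal/mol. A second basis set brings a barrier in electronic energy above the separated molecules at B3LYP-D3(BJ)/def2-TZVP//B3LYP-D3(BJ)/def2-SVP in the gas phase that comes to 13.0 kcal/mol. And a different functional? Next comes a barrier in electronic energy above the separated molecules at PBE0-D3(BJ)/def2-TZVP//B3LYP-D3(BJ)/def2-SVP in the gas phase that comes to 12.7 kcal/mol. The remaining level in the row gives a barrier in electronic energy above the separated molecules at ωB97X-D/def2-SVP//B3LYP-D3(BJ)/def2-SVP in the gas phase that comes to 15.0 kcal/mol.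

Now turn to the two ends of the step, and keep the same order of levels. The calculation arrives at a reaction energy in electronic energy between the separate, relaxed molecules of the two sides at B3LYP-D3(BJ)/def2-SVP in the gas phase that comes to -80.0 kcal/mol. Then come a reaction energy in electronic energy between the separate, relaxed molecules of the two sides at B3LYP-D3(BJ)/6-31G(d)//B3LYP-D3(BJ)/def2-SVP in the gas phase that comes to -81.7 kcal/mol and a reaction energy in electronic energy between the separate, relaxed molecules of the two sides at B3LYP-D3(BJ)/def2-TZVP//B3LYP-D3(BJ)/def2-SVP in the gas phase that comes to -78.2 kcal/mol. The remaining two are a reaction energy in electronic energy between the separate, relaxed molecules of the two sides at PBE0-D3(BJ)/def2-TZVP//B3LYP-D3(BJ)/def2-SVP in the gas phase that comes to -89.7 kcal/mol and a reaction energy in electronic energy between the separate, relaxed molecules of the two sides at ωB97X-D/def2-SVP//B3LYP-D3(BJ)/def2-SVP in the gas phase that comes to -85.9 kcal/mol.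

Now set the barriers against the geometry's own level, again in that order. Take the basis sets to begin with. Going from B3LYP-D3(BJ)/def2-SVP to B3LYP-D3(BJ)/6-31G(d)//B3LYP-D3(BJ)/def2-SVP, in electronic energy in the gas phase, moves the barrier, counted from the separated molecules, by 0.0 kcal/mol, which counts as about the same. In the same way, going from B3LYP-D3(BJ)/def2-SVP to B3LYP-D3(BJ)/def2-TZVP//B3LYP-D3(BJ)/def2-SVP, in electronic energy in the gas phase, raises the barrier, counted from the separated molecules, by 1.9 kcal/mol. On to a different functional: going from B3LYP-D3(BJ)/def2-SVP to PBE0-D3(BJ)/def2-TZVP//B3LYP-D3(BJ)/def2-SVP, in electronic energy in the gas phase, raises the barrier, counted from the separated molecules, by 1.6 kcal/mol. And at the end of the row, going from B3LYP-D3(BJ)/def2-SVP to ωB97X-D/def2-SVP//B3LYP-D3(BJ)/def2-SVP, in electronic energy in the gas phase, raises the barrier, counted from the separated molecules, by 3.9 kcal/mol.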